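`C/[CH:8]=[CH:1]/[CH2:4][SiH3:2]>>C[C@H:8]([CH:1]=[CH2:4])[SiH3:2]`

`c1ccc(/[CH:8]=[CH:1]/[CH2:4][SiH3:2])cc1>>c1ccc([C@H:8]([SiH3:2])[CH:1]=[CH2:4])cc1`

Each of the two reactions drawn here, read from left to right, is a 1,3-silyl shift of an allylsilane.

A single group separates the two structures: the methyl member carries a methyl group on C8, and the phenyl member carries a phenyl ring on that atom. C8 gains a bond in the reaction, and the changed group stands directly on this reacting atom. The rest of the drawing is common to both. Each reactant has a silyl group, with Si2 bearing three hydrogens, bonded to the methylene carbon C4. C4 is joined to C1, and C1 is double-bonded to C8. Across that double bond, C4 and the changed group are drawn trans. In both reactions, Si2-C8 forms and Si2-C4 breaks in the same step. C4-C1 rises to a double bond. C1-C8 drops to a single bond. The silyl group thus ends on the opposite terminus of the three-carbon allyl unit. In each product, C8 is a stereocentre drawn as one enantiomer, bearing hydrogen, Si2, C1 and the changed group. C1 and C4 form a terminal vinyl group. The methyl member's product therefore has methyl and vinyl groups on the silicon-bearing carbon, and the phenyl member's product has phenyl and vinyl groups there.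

Gaps of 1.0 kcal/mol or less are left uncalled; each structure is optimised at B3LYP-D3(BJ)/def2-SVP, and the harmonic frequencies are computed on it at the same level; a barrier means, for both members, the height above the reactant at its lowest located minimum; the numbers compared are barriers at B3LYP-D3(BJ)/def2-SVP in the gas phase; a free energy here means 298.15 K and an ideal gas at 1 atm for every molecule.

The methyl member's barrier stands at 51.0 kcal/mol and the phenyl member's at 48.2 kcal/mol in electronic energy, a gap of 2.8 kcal/mol with the phenyl member as the lower.

In free energy, the methyl member has a barrier of 50.9 kcal/mol and the phenyl member one of 48.4 kcal/mol; the phenyl member's is the lower by 2.5 kcal/mol.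

From electronic energy to free energy the methyl member's barrier moves by -0.1 kcal/mol and the phenyl member's by +0.2 kcal/mol; the gap, the phenyl member's barrier less the methyl member's, goes from -2.8 kcal/mol to -2.5 kcal/mol: a move of 0.3 kcal/mol.

With 257 pairs of 198 reactions of this class counted, a gap moves by 0.3 kcal/mol in the median where a barrier moves by 0.4 kcal/mol (sizes alone), and by 0.6 kcal/mol or less in eight pairs of ten; 166 of the pairs have a gap that is called in electronic energy: in free energy the order is kept in 153 of these, turned round in none and too close to call in 13; this pair is one of those counted.

As for a further pair of this class, the gap in free energy is estimated as the gap in electronic energy, plus or minus 0.6 kcal/mol in eight cases of ten; a single barrier moves further, though by less than twice as much: 0.4 kcal/mol in the median against 0.3 kcal/mol; these numbers are on the change of the kind of energy alone, not on how true the harmonic treatment is.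

The gap of this pair moves by 0.3 kcal/mol, which lies within the 0.6 kcal/mol that covers eight cases of ten; the phenyl member has the lower barrier in electronic energy and in free energy alike: the order holds.

How often such an estimate holds was counted on some computed cases of the class; for further cases it may hold less often.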